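The forecaster thought of one event on seeing `C[C:7]1=[CH:10][CH:8]=[C:2](C(=O)C(F)(F)F)[CH2:5][S:3](=O)(=O)[CH2:1]1>>C[C:7](/[CH:10]=[CH:8]\[C:2](C(=O)C(F)(F)F)=[CH2:5])=[CH2:1].O=[S:3]=O`: the sulfur would depart and the six ring carbons would relax into an open triene.

The step drawn here, read from left to right, is a cheletropic loss of sulfur dioxide from a 2,7-dihydrothiepine 1,1-dioxide to a hexa-1,3,5-triene whose middle double bond is cis along the chain.

Reading the drawing for my own later use. The ring has seven members: S3 carries two oxygens and is bonded to C1 and C5, and the carbon chain C1, C7, C10, C8, C2, C5 closes the ring. C7 bears a methyl group and C2 bears the trifluoroacetyl group. The double bonds of the ring are C7-C10 and C8-C2. Two bonds break, C5-S3 and C1-S3, and sulfur dioxide leaves. On the carbon side, C5-C2, C8-C10 and C7-C1 each rise to a double bond, while C2-C8 and C10-C7 each drop to a single bond.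

Now the forecaster's line of thought, starting with the height of the climb. The forecaster reasoned that the forming triene would need no unfavourable contortion. It concluded that the barrier should be that of a moderately heated thermal process.

Next, the two breaking bonds. The forecaster reasoned that the trifluoroacetyl group on C2 would withdraw electron density and conjugate with the developing C5-C2 double bond. It reasoned that the methylene end at C5 would thus gain a stabilization missing at the methyl-bearing end. The forecaster expected C5-S3 to be noticeably longer than C1-S3 at the transition state. The forecaster assumed that orbital symmetry would couple the two cleavages, and it expected both bonds to be stretched.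

Last, the look of the transition state. The forecaster judged that the bond breaking should still be incomplete at the top of the climb, and it expected the triene to be only partly formed. The forecaster concluded that the transition state should be central.

Now to the calculation. Energies are given in free energy (harmonic, 1 atm) at ωB97M-V/def2-TZVP//B3LYP-D3(BJ)/def2-SVP in the gas phase, unless something else is named, and a barrier is counted from the reactant at its lowest located minimum. The calculation puts the step at a barrier of 34.7 kcal/mol in free energy (harmonic, 1 atm) above the reactant at its lowest located minimum at ωB97M-V/def2-TZVP//B3LYP-D3(BJ)/def2-SVP in the gas phase. The blind forecast of 28.0 kcal/mol for the barrier in free energy (harmonic, 1 atm) above the reactant at its lowest located minimum at ωB97M-V/def2-TZVP//B3LYP-D3(BJ)/def2-SVP in the gas phase came out 6.7 kcal/mol too low. For the two sides of the reaction, the computed figure is a reaction energy in free energy (harmonic, 1 atm) between the separate, relaxed molecules of the two sides at ωB97M-V/def2-TZVP//B3LYP-D3(BJ)/def2-SVP in the gas phase that comes to 9.5 kcal/mol.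

On to the geometry, one carbon-sulfur bond at a time. The optimised structures have C5-S3 at 1.84 Å at the reactant end of the path and C5-S3 at 2.52 Å at the transition state. The forecast of 2.50 Å for C5-S3 came out 0.02 Å too short, which counts as a hit. For the other bond they have C1-S3 at 1.84 Å at the reactant end of the path and C1-S3 at 2.19 Å at the transition state. The forecast of 2.35 Å for C1-S3 came out 0.16 Å too long.

How far has each bond come? By bond order is meant the Wiberg bond order in the IAO basis, by charge the IAO charge, at B3LYP-D3(BJ)/def2-SVP. The saddle point has C5-S3 with a bond order of 0.20 at the transition state and C1-S3 with a bond order of 0.38. C5-S3 has made 73% of its change in bond order, and C1-S3 has made 52% of its change in bond order. C5-S3 is further along than C1-S3 at the transition state.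

Along the carbon chain, the three bonds drawn double in the triene chain stand at C5-C2 with a bond order of 1.53 at the transition state, C8-C10 with a bond order of 1.58 and C7-C1 with a bond order of 1.40. The two drawn double in the ring have C2-C8 with a bond order of 1.22 and C10-C7 with a bond order of 1.28.

Then the charges, each atom at both points. Sulfur carries 1.92 e on S3 at the reactant end of the path and 1.48 e on S3 at the transition state. The carbon bound at the trifluoroacetyl end has -0.45 e on C5 at the reactant end of the path and -0.26 e on C5 at the transition state. The carbon at the methyl end has -0.45 e on C1 at the reactant end of the path and -0.36 e on C1 at the transition state.

Finally, the shape of the whole event. The path runs in one stage, with a synchronicity of 0.83 at the transition state. On average the two breaking bonds stand at 62% of their change in bond order at the transition state. The blind forecast that the transition state would be central does not hold: the transition state is late.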